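What stands on the reacting atoms, and what can be said before any energy is known? The reaction as drawn is `Fc1ccc([C:7]#[N+:4][O-:5])cc1.Cl[C:2]#[CH:1]>>Fc1ccc(-[c:7]2[n:4][o:5][cH:1][c:2]2Cl)cc1`. On one partner, C7 carries the fluorophenyl ring and is bonded to N4, and N4 carries O5. On the other partner, C2 bears the chlorine and C1 bears the hydrogen. As drawn, from left to right, this step is a 1,3-dipolar cycloaddition of a nitrile oxide to an alkyne. Two bonds form, C7-C2 and O5-C1. The product holds a ring of five atoms.

What might those groups do to the climb? From the structures the forecaster reasoned that the aryl group on C7 would slightly raise the barrier by delocalisation. It reasoned that the para-fluorine should have only a weak influence. The forecaster thought that the chlorine would lower the empty orbitals of the alkyne and improve their match with the filled orbital of the dipole. The terminal hydrogen was expected to keep the approach to C1 unencumbered. On the energy of the whole step, the forecaster reasoned that two pi bonds would be traded for two sigma bonds. It argued that both partners were energy-rich and that the step should be strongly exothermic. The chlorine was expected to add a little extra stabilisation to the product.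

A sceptic asks next what a quoted barrier refers to. Energies are given in electronic energy at ωB97M-V/def2-TZVP//B3LYP-D3(BJ)/def2-SVP in the gas phase and a barrier is counted from the separated molecules, unless something else is named. On that footing the calculation finds a barrier of 16.0 kcal/mol in electronic energy above the separated molecules at ωB97M-V/def2-TZVP//B3LYP-D3(BJ)/def2-SVP in the gas phase. The blind forecast of 13.0 kcal/mol for the barrier in electronic energy above the separated molecules at ωB97M-V/def2-TZVP//B3LYP-D3(BJ)/def2-SVP in the gas phase was 3.0 kcal/mol too low.

And what if the count starts at the minimum on the reactant end of the path, the complex of the two partners? The same saddle point then stands at a barrier of 20.6 kcal/mol in electronic energy above the complex of the two partners at ωB97M-V/def2-TZVP//B3LYP-D3(BJ)/def2-SVP in the gas phase. How far apart do the two zeros lie where the structures were optimised? Counted from the complex of the two partners the barrier in electronic energy at B3LYP-D3(BJ)/def2-SVP in the gas phase is 6.2 kcal/mol higher than counted from the separated molecules. One caution: in a basis of this size each partner borrows the other's basis functions once the two are close, which lowers the complex and the transition state by a few kcal/mol against the separated molecules (basis-set superposition).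

What does the choice of level do while the structures stay fixed? Level after level on the same structures (the saddle point and the minima on both sides, from B3LYP-D3(BJ)/def2-SVP), the barrier in electronic energy above the separated molecules in the gas phase reads 11.8 kcal/mol at B3LYP-D3(BJ)/def2-SVP, 16.4 kcal/mol at B3LYP/6-31G(d), 17.0 kcal/mol at M06-2X/6-311+G(d,p), 15.5 kcal/mol at M06-2X/6-31G(d) and 16.0 kcal/mol at ωB97M-V/def2-TZVP. Each departure from the reference can also be stated as a shift. With B3LYP-D3(BJ)/def2-SVP as the reference, B3LYP/6-31G(d)//B3LYP-D3(BJ)/def2-SVP gives a barrier, counted from the separated molecules, that is 4.6 kcal/mol higher, in electronic energy in the gas phase. With B3LYP-D3(BJ)/def2-SVP as the reference, M06-2X/6-311+G(d,p)//B3LYP-D3(BJ)/def2-SVP gives a barrier, counted from the separated molecules, that is 5.2 kcal/mol higher, in electronic energy in the gas phase. With B3LYP-D3(BJ)/def2-SVP as the reference, M06-2X/6-31G(d)//B3LYP-D3(BJ)/def2-SVP gives a barrier, counted from the separated molecules, that is 3.7 kcal/mol higher, in electronic energy in the gas phase.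

What happens once a continuum surrounds the molecules? Going from the gas phase to a conductor-like polarizable continuum model of acetonitrile at B3LYP-D3(BJ)/def2-SVP, in electronic energy, raises the barrier, counted from the separated molecules, by 1.8 kcal/mol, and going from the gas phase to the SMD (solvation model based on density) continuum model of acetonitrile at B3LYP-D3(BJ)/def2-SVP, in electronic energy, raises the barrier, counted from the separated molecules, by 1.3 kcal/mol. Going from the gas phase to a conductor-like polarizable continuum model of toluene at B3LYP-D3(BJ)/def2-SVP, in electronic energy, moves the barrier, counted from the separated molecules, by 1.0 kcal/mol: the two values count as about the same. Going from the gas phase to the SMD (solvation model based on density) continuum model of toluene at B3LYP-D3(BJ)/def2-SVP, in electronic energy, raises the barrier, counted from the separated molecules, by 1.1 kcal/mol.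

Where does the step lead? The path shows a -81.8 kcal/mol reaction energy in electronic energy between the minima at the two ends of the path at ωB97M-V/def2-TZVP//B3LYP-D3(BJ)/def2-SVP in the gas phase. The optimisation level shows a -77.0 kcal/mol reaction energy in electronic energy between the minima at the two ends of the path at B3LYP-D3(BJ)/def2-SVP in the gas phase. The two separated sides show a -86.3 kcal/mol reaction energy in electronic energy between the separate, relaxed molecules of the two sides at ωB97M-V/def2-TZVP//B3LYP-D3(BJ)/def2-SVP in the gas phase. The blind forecast of -68.0 kcal/mol for the reaction energy in electronic energy between the separate, relaxed molecules of the two sides at ωB97M-V/def2-TZVP//B3LYP-D3(BJ)/def2-SVP in the gas phase was 18.3 kcal/mol too high.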